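`CC[N:2]=[N+:1]=[N-:5].C[C:8](C)=[CH2:7]`

Two bonds to make: N2-C8 forms and N5-C7 forms. In the same step, N2-N1 drops to a single bond and C8-C7 drops to a single bond. N1-N5 is drawn as a double bond on both sides of the arrow. The whole change, with labels on the reacting atoms: `CC[N:2]=[N+:1]=[N-:5].C[C:8](C)=[CH2:7]>>CC[N:2]1[N:1]=[N:5][CH2:7][C:8]1(C)C`.

Now the molecules, atom by atom. The azide is ethyl azide, `CC[N:2]=[N+:1]=[N-:5]`, a neutral molecule built on a chain of three nitrogens. N2 carries the ethyl group. N1 stands in the middle of the chain, bonded to its two nitrogen neighbours, and has a formal positive charge. N5 is the open end of the chain, with a formal negative charge and no substituent.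

The other molecule is isobutene, `C[C:8](C)=[CH2:7]`, with one carbon-carbon double bond between C8 and C7. C8 is the substituted alkene carbon and bears two methyl groups. C7 is the methylene end, with two hydrogens and no other substituent.

At the transition state the reacting atoms form a ring of five atoms.

The product is `CC[N:2]1[N:1]=[N:5][CH2:7][C:8]1(C)C`, a neutral five-membered ring with no formal charges as drawn. Going round it: N2, N1, N5, C7, C8, and back to N2. The ethyl group stays on N2, which now has three single bonds, to the ethyl group, N1 and C8. N1 and N5 are the two ring nitrogens with no substituent, joined to each other by the ring's one double bond. C7 is a ring methylene between N5 and C8. Both methyl groups stay on C8, which has four carbon or nitrogen neighbours: the two methyl groups, C7 and N2. So the ethyl group and the two methyl groups end up on neighbouring ring atoms.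

For this reaction's class there is a card, counted over 47 reactions that we computed ourselves; as drawn, each is a 1,3-dipolar cycloaddition of an azide to an alkene, and each has a path that joins its two ends; all of them are computed here along the path that bonds the substituted carbon of the alkene to the substituted nitrogen of the azide, and pair an azide with a 1,1-disubstituted alkene. Energies are electronic energies at ωB97M-V/def2-TZVP//B3LYP-D3(BJ)/def2-SVP in the gas phase; a barrier counts from the separated molecules. The card's median barrier is 18.1 kcal/mol, and eight of ten of its barriers lie between 16.1 kcal/mol and 21.1 kcal/mol. With each member left out in turn, the median of the others misses its barrier by 2.1 kcal/mol on the mean and comes within two kcal/mol for 57% of them. Left out in its turn, this reaction is given 18.1 kcal/mol. Its calculated barrier is 21.1 kcal/mol. This barrier lies at the upper edge of the span in which eight of ten of the card's barriers lie. At 3.0 kcal/mol too low, the estimate's miss is larger than the card's mean error of 2.1 kcal/mol. At the saddle point, N2-C8: between 2.15 Å and 2.27 Å in eight of ten of the card's reactions, 2.20 Å by the card's estimate, 2.20 Å in the calculation; N5-C7: between 1.99 Å and 2.12 Å in eight of ten of the card's reactions, 2.06 Å by the card's estimate, 2.12 Å in the calculation. As judged by how far its bonds have changed, the saddle point is early.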